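`C[C:8]#[N+:7][O-:9].COC(=O)[C:2](Br)=[CH2:5]`

Student: How close can one come to the transition state of this ring closure from the drawn structures alone, and how high is the barrier?

Tutor: Let us begin with a forecaster who saw only the structures. The forecaster thought at once of a cycloaddition in which both new bonds would be made in a single event. It reasoned that C2 would be the shielded end of the alkene, since C2 bears both the bromine and the ester group. The forecaster argued that the carbon end of the three-atom unit should therefore reach for the bare methylene carbon, and that the oxygen would be left to close onto the substituted carbon. The carbon-carbon contact was expected to be the tighter of the two at the saddle point, and the carbon-oxygen contact was expected to be the longer one. For the barrier, the forecaster reasoned that the ester group would keep the alkene reactive. It thought that the bromine would add some cost on the oxygen side, and that its polarising effect should roughly cancel that cost. The forecaster concluded that the barrier should be the ordinary one for a small reactive partner of this kind. It expected an early transition state, since the reaction should release a good deal of energy and both contacts should still be long.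

Now the molecules themselves. In the names used from here on, partner A is `C[C:8]#[N+:7][O-:9]`, which bears N7, C8 and O9, and partner B is `[CH2:5]=[C:2](Br)C(=O)OC`, which bears C2 and C5. As drawn, the whole change is `C[C:8]#[N+:7][O-:9].COC(=O)[C:2](Br)=[CH2:5]>>COC(=O)[C@@:2]1(Br)[O:9][N:7]=[C:8](C)[CH2:5]1`. C8-C5 forms and O9-C2 forms, so a ring of five atoms closes, and the product is `COC(=O)[C@]1(Br)CC(C)=NO1`.

The geometry comes next. The optimised saddle point has C8-C5 measuring 2.11 Å at the transition state. On that carbon-carbon contact, the forecast of 2.20 Å for C8-C5 came out 0.09 Å too long, which counts as a hit. The other contact is O9-C2 measuring 2.46 Å. The forecast of 2.50 Å for O9-C2 came out 0.04 Å too long, which counts as a hit. For scale, the finished ring shows C8-C5 measuring 1.50 Å at the product end of the path and O9-C2 measuring 1.39 Å.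

How far have the bonds come at that point? A word on terms: by bond order is meant the Wiberg bond order in the IAO basis, by charge the IAO charge, at B3LYP-D3(BJ)/def2-SVP. In the calculation, C8-C5 has made 34% of its change in bond order at the transition state, and O9-C2 has made 16% of its change in bond order. Over the pair, the two forming bonds have made 25% of their change in bond order on average. As for where the saddle point lies on the path, the blind forecast that the transition state would be early holds: the saddle point is early.

Your second question needs energies, and these need a convention: the level is B3LYP-D3(BJ)/def2-TZVP//B3LYP-D3(BJ)/def2-SVP in the gas phase and the energies are given in electronic energy, unless something else is named; a barrier is counted from the separated molecules. The cost of reaching the saddle-point geometry can be split between the two molecules, and the 16.4 kcal/mol of electronic energy to distort partner A, the 4.5 kcal/mol of electronic energy to distort partner B and the electronic interaction energy of -14.9 kcal/mol between them add up to the barrier of 6.0 kcal/mol in electronic energy above the separated molecules at B3LYP-D3(BJ)/def2-SVP in the gas phase. Over the whole reaction the calculation gives a -40.4 kcal/mol reaction energy in electronic energy between the separate, relaxed molecules of the two sides at B3LYP-D3(BJ)/def2-TZVP//B3LYP-D3(BJ)/def2-SVP in the gas phase. With the same geometry and the bigger basis one obtains a barrier in electronic energy above the separated molecules at B3LYP-D3(BJ)/def2-TZVP//B3LYP-D3(BJ)/def2-SVP in the gas phase that comes to 8.8 kcal/mol. Set against this value, the blind forecast of 12.5 kcal/mol for the barrier in electronic energy above the separated molecules at B3LYP-D3(BJ)/def2-TZVP//B3LYP-D3(BJ)/def2-SVP in the gas phase came out 3.7 kcal/mol too high. B3LYP-D3(BJ)/def2-TZVP puts this step's reaction energy too high: on the same geometries ωB97M-V/def2-TZVP gives -50.1 kcal/mol.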